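`CO[B:6](OC)[C@@H:9]1[CH:1]=[CH:2][CH:3]=[C:5]1CC#N>>CO[B:6](OC)[C@H:1]1[CH:9]=[C:5](CC#N)[CH:3]=[CH:2]1`

`CO[B:6](OC)[C@H:9]1[CH:1]=[CH:2][CH:3]=[C:5]1c1ccncc1>>CO[B:6](OC)[C@@H:1]1[CH:9]=[C:5](c2ccncc2)[CH:3]=[CH:2]1`

As drawn, from left to right, either reaction is a [1,5]-sigmatropic shift of a boryl group around a cyclopentadiene ring.

The single change between the two structures is the group on C5: the cyanomethyl member carries a methylene bearing a cyano group, and the 4-pyridyl member carries a pyridine ring joined through the carbon opposite its nitrogen. Each reactant is a cyclopentadiene, a five-membered carbon ring with two carbon-carbon double bonds. The ring runs through C9, C1, C2, C3 and C5 and closes back on C9. C9 is the saturated ring carbon; it holds a hydrogen and the boron atom B6, which carries two methoxy groups. The drawn double bonds are C1-C2 and C3-C5. In both reactions B6-C1 forms and B6-C9 breaks, so boron passes from C9 to its ring neighbour C1. In the ring, C9-C5 rises to a double bond, C2-C3 rises to a double bond, C1-C2 drops to a single bond, and C3-C5 drops to a single bond. C5 is a direct neighbour of C9, so the varied group stands next to a carbon whose bond to boron breaks, and C5 itself forms no bond to boron. Each product is again a cyclopentadiene: C1 is now the saturated ring carbon, holding a hydrogen and the dimethoxyboryl group, and C5, still bearing the varied group, is a double-bond carbon with C9 between it and C1.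

The zero of both barriers is the reactant at its lowest located minimum; two barriers that lie 1.0 kcal/mol or less apart count as too close to call; the kind of energy and the medium stay the same throughout: electronic energy, in the gas phase; one set of geometries, from B3LYP-D3(BJ)/def2-SVP, serves both levels.

At B3LYP-D3(BJ)/def2-SVP, the cyanomethyl member has a barrier of 16.0 kcal/mol and the 4-pyridyl member one of 14.8 kcal/mol; the 4-pyridyl member's is the lower by 1.2 kcal/mol.

At ωB97M-V/def2-TZVP the barrier is 15.7 kcal/mol for the cyanomethyl member and 14.4 kcal/mol for the 4-pyridyl member, a gap of 1.3 kcal/mol with the 4-pyridyl member as the lower.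

The change from B3LYP-D3(BJ)/def2-SVP to ωB97M-V/def2-TZVP moves the cyanomethyl member's barrier by -0.3 kcal/mol and the 4-pyridyl member's by -0.4 kcal/mol; with its sign, as the 4-pyridyl member's barrier less the cyanomethyl member's, the gap reads -1.2 kcal/mol and then -1.3 kcal/mol: a move of 0.1 kcal/mol.

For the 71 pairs counted in this class, which 53 reactions make up, 0.6 kcal/mol is the median size of a barrier's move and 0.6 kcal/mol that of a gap's; eight of ten gaps move by 0.9 kcal/mol or less; the order that is called at B3LYP-D3(BJ)/def2-SVP, in 45 pairs, stands at ωB97M-V/def2-TZVP in 31, is turned round in none and is too close to call in 14; this pair is one of those counted.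

As for a further pair of this class, carry the gap over from B3LYP-D3(BJ)/def2-SVP to ωB97M-V/def2-TZVP unchanged and allow 0.9 kcal/mol, which covers eight cases of ten; a single barrier moves no further here than a gap: 0.6 kcal/mol in the median against 0.6 kcal/mol; these numbers are on the change of level alone, not on how true either level is.

Worked on this pair: a move of 0.1 kcal/mol, within the 0.9 kcal/mol that eight of ten keep; the pair's order holds: the 4-pyridyl member has the lower barrier at B3LYP-D3(BJ)/def2-SVP and at ωB97M-V/def2-TZVP.

How often such an estimate holds was counted on some computed cases of the class; for further cases it may hold less often.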